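Read from the left, `N#CC[C:8](CC#N)=[C:3]=O.[CH:7]#[CH:4]>>N#CC[C:8]1(CC#N)[C:3](=O)[CH:7]=[CH:4]1` places two cyanomethyl groups on C8, one end of the ketene, while C7 and C4 of the alkyne each carry a single hydrogen. As drawn, from left to right, this step is a [2+2] cycloaddition of a ketene with an alkyne to a cyclobutenone. The ketene `N#CC[C:8](=[C:3]=O)CC#N` is a chain of three atoms joined by two double bonds: C8, then C3, then oxygen. C3 bears no group of its own: it has C8 on one side and the oxygen on the other. C8 has no hydrogen; its two substituents are identical, and a methylene carbon stands between C8 and each cyano group. The alkyne `[CH:7]#[CH:4]` has two carbons, C7 and C4, joined by a triple bond, and no substituent beyond hydrogen. Exchanging C7 and C4 leaves the drawn product unchanged. Two bonds form between the molecules: C8-C4 joins the substituted ketene carbon to one alkyne carbon, and C3-C7 joins the central ketene carbon to the other. C8-C3 drops to a single bond, and C7-C4 drops to a double bond. The carbon-oxygen double bond of the ketene stays as drawn, and so do the methylene and cyano groups. The product `N#CC[C:8]1(CC#N)[CH:4]=[CH:7][C:3]1=O` has a new ring of four carbon atoms, with C3 as its carbonyl carbon, C8 as a ring carbon bearing both cyanomethyl groups, and C7 and C4 as a ring double bond, each with its hydrogen. Geometries from B3LYP-D3(BJ)/def2-SVP; on them electronic energies in the gas phase, barriers from the separated molecules. The barrier of this step: 20.5 kcal/mol at B3LYP-D3(BJ)/def2-SVP; 27.6 kcal/mol at ωB97M-V/def2-TZVP; the move, +7.1 kcal/mol. Its class, 70 steps computed alike, has a median of +6.7 kcal/mol for that change, with eight of ten from +5.8 kcal/mol to +8.1 kcal/mol: this step lies inside that span. In eight of ten or more of these steps the class's median, added to the barrier at B3LYP-D3(BJ)/def2-SVP, gave the barrier at ωB97M-V/def2-TZVP to within 1.4 kcal/mol: on a next step of the class computed alike allow for that much. This step's own sum, 27.2 kcal/mol, misses its barrier at ωB97M-V/def2-TZVP by 0.4 kcal/mol: within the allowance; with nothing added the two barriers lie 7.1 kcal/mol apart; this step is one of the 70 steps counted.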